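Notes to self on one cycloaddition, forecast against calculation. The forecaster thought of a cycloaddition as soon as it saw the two structures. It pictured the four-carbon chain with chlorine at one end adding across the ring double bond of the bromo-enone. The full labelled reaction is `Cl/[CH:6]=[CH:5]/[CH:1]=[CH2:8].O=C1CC[CH:7]=[C:2]1Br>>O=C1CC[C@@H:7]2[C@H:6](Cl)[CH:5]=[CH:1][CH2:8][C@:2]12Br`. To fix the names, partner A is `[CH2:8]=[CH:1]/[CH:5]=[CH:6]/Cl`, which bears C1, C5, C6 and C8, and partner B is `O=C1CC[CH:7]=[C:2]1Br`, which bears C2 and C7. Read off the drawing: C8-C2 forms and C6-C7 forms, and the new six-membered ring in the product is fused to the five-membered ketone ring. C2 carries the bromine and sits next to the carbonyl carbon. C7 carries one hydrogen. C6 carries the chlorine, and C8 is the methylene end of the chain.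

On the lengths, the forecaster reasoned that C7 is the electron-poor end of the enone double bond and only a methine. It therefore expected C6 to reach C7 readily, and it expected C6-C7 to be the shorter of the two new contacts. The forecaster argued that C2 already bears the carbonyl carbon and the bromine and would end up with four non-hydrogen neighbours. It expected C8 to find that carbon harder to approach, so C8-C2 should be the longer contact.

On the barrier, the forecaster judged the enone to be an activated reaction partner, and it thought that the chlorine would add a little donor character to the chain. Against that, the forecaster assumed the bromine would get in the way of the approach, and it assumed the chain would have to pay for taking up a less stable shape. It weighed these into one guessed value for the electronic barrier.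

On the look of the saddle point, the forecaster pictured both new contacts as still long and the carbons as only partly pyramidalised, and it concluded that the transition state would be central.

Now the calculation, geometry to begin with. The reacting atoms form a ring of six atoms at the endo saddle point, and the path has a single stage. The vibrational analysis of this structure has a single imaginary frequency of 504i cm-1. The optimised saddle point has C8-C2 measuring 2.38 Å at the transition state. For this contact, the forecast of 2.60 Å for C8-C2 is 0.22 Å longer than the calculated value. The other contact comes out with C6-C7 measuring 2.10 Å. The forecast of 2.20 Å for C6-C7 is 0.10 Å longer than the calculated value and counts as a hit. Side by side, C8-C2 at the transition state, 2.38 Å, is longer than C6-C7, 2.10 Å.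

Next question: how far along are the bonds? A convention to note down: charges are IAO charges and bond orders are Wiberg bond orders in the IAO basis, at B3LYP-D3(BJ)/def2-SVP. Bond by bond, C8-C2 stands at 28% of its change in bond order at the transition state, and C6-C7 stands at 44% of its change in bond order. Averaging, the two forming bonds have made 36% of their change in bond order on average. As to where the saddle point lies on the path, the blind forecast that the transition state would be central does not hold: the saddle point is early.

Charge flow, for later reference: partner A has given up 0.08 e of charge at the transition state. The frontier orbitals go with this note, because the gap from the HOMO of partner A to the LUMO of partner B at B3LYP-D3(BJ)/def2-SVP, 4.7 eV, is smaller than the gap from the HOMO of partner B to the LUMO of partner A at B3LYP-D3(BJ)/def2-SVP, 5.8 eV.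

Then the energies, and the convention for them: unless something else is named, an energy here is an electronic energy at ωB97M-V/def2-TZVP on geometries from B3LYP-D3(BJ)/def2-SVP in the gas phase, and a barrier is counted from the separated molecules. What does it cost to bend each molecule into shape? According to the computed decomposition, the 21.4 kcal/mol of electronic energy to distort partner A, the 12.6 kcal/mol of electronic energy to distort partner B and the electronic interaction energy of -21.5 kcal/mol between them add up to the barrier of 12.5 kcal/mol in electronic energy above the separated molecules at B3LYP-D3(BJ)/def2-SVP in the gas phase. The overall change is a -43.1 kcal/mol reaction energy in electronic energy between the separate, relaxed molecules of the two sides at ωB97M-V/def2-TZVP//B3LYP-D3(BJ)/def2-SVP in the gas phase. Worth remembering how the functional matters here: with the saddle point and the minima on both sides kept as optimised at B3LYP-D3(BJ)/def2-SVP, the barrier in electronic energy above the separated molecules in the gas phase comes to 12.5 kcal/mol at B3LYP-D3(BJ)/def2-SVP, 26.3 kcal/mol at B3LYP/6-31G(d), 15.5 kcal/mol at M06-2X/6-31G(d), 21.6 kcal/mol at ωB97X-D/def2-TZVP and 19.4 kcal/mol at ωB97M-V/def2-TZVP. The number I keep as reference is a 19.4 kcal/mol barrier in electronic energy above the separated molecules at ωB97M-V/def2-TZVP//B3LYP-D3(BJ)/def2-SVP in the gas phase. Against that value, the blind forecast of 17.0 kcal/mol for the barrier in electronic energy above the separated molecules at ωB97M-V/def2-TZVP//B3LYP-D3(BJ)/def2-SVP in the gas phase lies 2.4 kcal/mol under the calculated value.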